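I start where the forecaster started. It had the structures, the bonds that change, the level and the medium. It had no number from the calculation, neither an energy nor a length.

I write the step down: `CC(=O)[CH:9]=[N+:3]=[N-:1].COC(OC)[C:6]#[C:7]C>>COC(OC)[C:6]1=[C:7](C)[N:1]=[N:3][C@H:9]1C(C)=O`.

The step drawn here, read from left to right, is a 1,3-dipolar cycloaddition of a diazo compound to an alkyne. Partner A is `CC(=O)[CH:9]=[N+:3]=[N-:1]`, which bears N1, N3 and C9, and partner B is `C[C:7]#[C:6]C(OC)OC`, which bears C6 and C7.

Now I read the drawing. C9 carries the acetyl group and is bonded to N3. N1 is the terminal nitrogen. C6 and C7 are the two carbons of the triple bond. C7 carries a methyl group. C6 carries a carbon with two methoxy groups. Two bonds form: C9-C6 and N1-C7. The product holds a five-membered ring of C9, N3, N1, C7 and C6. I commit to that map.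

Next, the forecaster's reasoning. The forecaster reasoned that the acetyl group would lower the filled orbital of the dipole and make it sluggish. The forecaster judged the methyl on C7 mildly donating and the group on C6 mildly withdrawing. The forecaster inferred its barrier from the pairing of a stabilized dipole with an unactivated internal alkyne. The forecaster reasoned that C9 would be the nucleophilic end of the dipole. The forecaster thought that the carbon-carbon bond would carry the nucleophilic push. The forecaster expected that bond to be the more advanced at the transition state, with the nitrogen-carbon bond lagging. The forecaster pictured both distances well short of a finished bond. The forecaster reasoned that the partners would start from a loose complex, so the transition state should sit midway along the coordinate. The forecaster judged it central.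

Now I turn to the calculation. The path has a single stage.

I take the carbon-carbon contact. The transition state has C9-C6 at 2.21 Å at the transition state. The forecast of 2.25 Å for C9-C6 turned out 0.04 Å too long, which counts as a hit.

Then the nitrogen end. The same structure has N1-C7 at 2.26 Å. The forecast of 2.52 Å for N1-C7 turned out 0.26 Å too long.

The product end gives the scale, with C9-C6 at 1.49 Å at the product end of the path and N1-C7 at 1.44 Å.

How far have the bonds come at the saddle point? Bond orders are Wiberg bond orders in the IAO basis and charges are IAO charges, at B3LYP-D3(BJ)/def2-SVP. I read a C9-C6 bond order of 0.30 at the transition state and an N1-C7 bond order of 0.28. The bonds already present in the partners show a C9-N3 bond order of 1.26, a C6-C7 bond order of 2.46 and an N3-N1 bond order of 2.28. C9-C6 has made 30% of its change in bond order, and N1-C7 has made 26% of its change in bond order. On average the two forming bonds stand at 28% of their change in bond order, beside a synchronicity of 0.93 at the transition state. The blind forecast that the transition state would be central does not hold: the transition state is early.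

That leaves the energy. Unless something else is named, an energy here is an enthalpy at ωB97M-V/def2-TZVP on geometries from B3LYP-D3(BJ)/def2-SVP in the gas phase and a barrier is counted from the complex of the two partners.

What does it cost to reach this shape? The electronic distortion energy of partner A at B3LYP-D3(BJ)/def2-SVP in the gas phase, 21.3 kcal/mol, is larger than that of partner B, 11.5 kcal/mol. The distorted partners then meet with an electronic interaction energy of -21.4 kcal/mol between the two distorted partners at the transition state at B3LYP-D3(BJ)/def2-SVP in the gas phase.

The step as a whole has a reaction energy that comes to -45.1 kcal/mol between the minima at the two ends of the path, in enthalpy at ωB97M-V/def2-TZVP//B3LYP-D3(BJ)/def2-SVP in the gas phase.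

I note a barrier of 11.3 kcal/mol above the separated molecules, in electronic energy at B3LYP-D3(BJ)/def2-SVP in the gas phase.

The main climb comes out as a barrier of 22.0 kcal/mol above the complex of the two partners, in enthalpy at ωB97M-V/def2-TZVP//B3LYP-D3(BJ)/def2-SVP in the gas phase. The blind forecast of 21.0 kcal/mol for the barrier in enthalpy above the complex of the two partners at ωB97M-V/def2-TZVP//B3LYP-D3(BJ)/def2-SVP in the gas phase turned out 1.0 kcal/mol too low, which counts as a hit.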